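Start with the groups, read straight off the drawing: `c1cc[c:4]([O:2]/[CH:7]=[N:8]/c2cccnc2)cc1>>c1cc[c:4]([N:8](c2cccnc2)[CH:7]=[O:2])cc1`. On the left stands `[CH:7](=[N:8]\c1cccnc1)/[O:2][c:4]1ccccc1`. Here C4 is the ring carbon of an unsubstituted phenyl group and carries O2, and both ring carbons next to C4 carry hydrogen. O2 links that phenyl group to C7, which bears one hydrogen and is otherwise bonded to O2 and N8. N8 is double-bonded to C7 and carries a pyridine ring, attached through a ring carbon with one carbon between it and the ring nitrogen. N8 bears no hydrogen. On the right stands `[O:2]=[CH:7][N:8]([c:4]1ccccc1)c1cccnc1`, a formamide. C7 keeps its one hydrogen, now with a double bond to O2 and a single bond to N8. N8 carries three carbon groups: the formyl carbon C7, the phenyl group through C4, and the same pyridine ring. Neither side shows a formal charge.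

The step drawn here, read from left to right, is a Chapman rearrangement.

Now the account of the bonds, for my later self. C4-N8 forms. C4-O2 breaks. Those two bonds both sit at C4: the phenyl group leaves O2 and ends up on N8, and C4 trades an oxygen neighbour for a nitrogen neighbour while keeping its two ring neighbours. In the middle of the molecule, O2-C7 rises to a double bond and C7-N8 drops to a single bond. C7 has the same three neighbours on both sides of the arrow: its hydrogen, O2 and N8. O2 goes from two neighbours to one, and N8 goes from two neighbours to three. The phenyl ring and the pyridine ring are both six-membered on each side of the arrow, and the pyridine ring stays on N8 throughout the drawing. One molecule goes in and one comes out, with the same atoms.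

Energies are electronic, at B3LYP-D3(BJ)/def2-SVP in the gas phase, counted from the minimum at the reactant end of the path; how far a bond has come means the share made of its change in Wiberg bond order between the path's two ends.

This step's barrier is 44.9 kcal/mol and its reaction energy -17.0 kcal/mol.

The saddle point has C4-N8 at 1.93 Å (bond order 0.46) and C4-O2 at 1.82 Å (bond order 0.49).

On the mean the two forming and breaking bonds have come 47% of their way at the saddle point; the 144 steps of its class computed alike show a median of 46%, eight of ten between 45% and 47%: this step lies at the upper edge of that span, within a point of its end.

Of these steps the half with a reaction energy of -18.8 kcal/mol or under has its saddle points at a median of 46%, the other half at 46%: within a point of each other: in this class the two halves do not part; this step is of the less downhill half.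

Beside two other classes computed alike, from the most downhill on, each with its median reaction energy and the median of how far the bonds have come at its saddle points: 417 steps of the kind a 1,3-dipolar cycloaddition of an azimine to an alkyne: -50.3 kcal/mol, 30%; this step's own class, 144 steps: -18.8 kcal/mol, 46%; 81 steps of the kind a 1,5-electrocyclisation of a vinyldiazo compound to a 3H-pyrazole: -4.2 kcal/mol, 41%.

A next step of this step's class has one point to allow for around the class's median: eight of ten or more of its steps keep within that. At the more reliable ωB97M-V/def2-TZVP the median reaction energy for the 1,5-electrocyclisation of a vinyldiazo compound to a 3H-pyrazole would be about -11 kcal/mol in place of -4.2 kcal/mol.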